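Bonds to make and break in `C[C:13]1=[CH:12][CH2:10][CH2:7][CH:8]=[C:3]1F.N#C/[CH:5]=[CH:2]\C#N>>C[c:13]1[cH:12][cH:10][cH:7][cH:8][c:3]1F.N#C[CH2:5][CH2:2]C#N`: H10-C5 and H7-C2 form, H10-C10 and C7-H7 break. As drawn, from left to right, this step is a transfer of two hydrogens from a dihydroarene to an alkene, drawn as one step.

Reading the structures, for later me. `C[C:13]1=[CH:12][CH2:10][CH2:7][CH:8]=[C:3]1F` is a six-membered ring with the methyl group on C13 and the fluorine on C3, and C13 and C3 are neighbours. The ring double bonds are drawn between C13 and C12 and between C8 and C3. C10 joins C12, C7 joins C8, and C10 and C7 are neighbours as well; these two carbons hold the hydrogens that leave, H10 on C10 and H7 on C7. The partner `N#C/[CH:5]=[CH:2]\C#N` carries one cyano group on C5 and one on C2, and C5-C2 drops to a single bond. Keep track of which hydrogen goes where: H10 ends on C5, H7 ends on C2. Nothing drawn links a ring carbon to C5 or C2, so no carbon-carbon bond forms between the two molecules. On the right stand `C[c:13]1[cH:12][cH:10][cH:7][cH:8][c:3]1F`, with the same six ring atoms, the methyl group still on C13 and the fluorine still on C3, and `N#CCCC#N`, which keeps both cyano groups.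

Conventions for these notes: energies are given in electronic energy at B3LYP-D3(BJ)/def2-SVP in the gas phase and a barrier is counted from the complex of the two partners, unless something else is named. Also, bond orders are Wiberg bond orders in the IAO basis.

Now the path, with H10-C5 and H7-C2 set against H10-C10 and C7-H7: 25% of the way along the stretch of the path in which the bonds change, the electronic energy at B3LYP-D3(BJ)/def2-SVP in the gas phase lies 21.5 kcal/mol above the complex of the two partners; H10-C5 measures 1.77 Å (bond order 0.10), H7-C2 measures 1.77 Å (0.10), H10-C10 measures 1.12 Å (0.82), C7-H7 measures 1.12 Å (0.82).

Where does the transition state lie on the stretch in which H10-C10 and C7-H7 change? The transition state is reached at 49% of the stretch of the path in which the bonds change. Judged by how far the bond changes have come, the transition state is early. For the saddle point of H10-C5 and H7-C2, the climb comes out as a barrier of 29.7 kcal/mol above the complex of the two partners, in electronic energy at B3LYP-D3(BJ)/def2-SVP in the gas phase. The same saddle point for H10-C5 and H7-C2 carries a barrier of 37.9 kcal/mol above the complex of the two partners, in electronic energy at ωB97M-V/def2-TZVP//B3LYP-D3(BJ)/def2-SVP in the gas phase.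

Do H7-C2 and H10-C5 change together or one after the other? Along the path H7-C2 and H10-C5 change together. And do C7-H7 and H10-C10 change together or one after the other? Along the path C7-H7 and H10-C10 change together. How do H7-C2 and H10-C5 stand relative to each other at the saddle point? At the transition state, H7-C2 and H10-C5 are about equally far along. And C7-H7 against H10-C10 at that same point? C7-H7 and H10-C10 are about equally far along at the transition state. The path has a single stage.

Back to the same four labels, H10-C5 and H7-C2 beside H10-C10 and C7-H7: 74% of the way along the stretch of the path in which the bonds change, the electronic energy at B3LYP-D3(BJ)/def2-SVP in the gas phase lies 0.3 kcal/mol below the complex of the two partners; H10-C5 measures 1.11 Å (bond order 0.80), H7-C2 measures 1.11 Å (0.80), H10-C10 measures 1.69 Å (0.11), C7-H7 measures 1.69 Å (0.11).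

The point at 74% of that stretch is not the path's end: its energy stands 36.5 kcal/mol above the minimum at the product end of the path. The step as a whole has a reaction energy of -36.8 kcal/mol between the minima at the two ends of the path, in electronic energy at B3LYP-D3(BJ)/def2-SVP in the gas phase.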